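`C[Si](C)(C)C[c:5]1[n:2][s:9][c:1](=O)[o:4]1`

Study notes, structures first. C5 carries a trimethylsilylmethyl group, so silicon sits one carbon away from the ring. C5 is also bonded to N2 and O4 in a five-membered ring, with S9 next to N2. C1 carries the carbonyl oxygen and is flanked by S9 and O4. The step as drawn: `C[Si](C)(C)C[c:5]1[n:2][s:9][c:1](=O)[o:4]1>>C[Si](C)(C)C[C:5]#[N+:2][S-:9].O=[C:1]=[O:4]`.

As drawn, from left to right, this step is a loss of carbon dioxide from a 1,3,4-oxathiazol-2-one to a nitrile sulfide.

Two bonds break, C5-O4 and S9-C1, and no bond forms as drawn. C5-N2 rises to a triple bond, and C1-O4 rises to a double bond in the leaving carbon dioxide.

From the structures the forecaster reasoned that nothing would be gained until the two fragments were largely apart. It reasoned that the cost would come from losing ring delocalization and from building the nitrile sulfide. It guessed a figure for the barrier from those two costs. The forecaster pictured S9-C1 as a long, soft bond weakened by the push of the O4 lone pair into the carbonyl. It thought that C5-O4 was stiffened by lone-pair donation from O4 into the ring. So S9-C1 should stretch first, and C5-O4 should follow once the sulfur end had swung away. The forecaster assumed a single event through one transition state, since an open zwitterionic chain would have no stabilization. The forecaster reasoned that the lost ring stabilization would be offset by two strong carbon-oxygen double bonds and a triple bond. It concluded that the reaction energy should be near thermoneutral to mildly endothermic, and that the transition state should be central.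

Conventions for everything below: what follows is electronic energy at B3LYP-D3(BJ)/def2-SVP in the gas phase wherever nothing else is named, with each barrier counted from the minimum at the reactant end of the path. Bond orders are Wiberg bond orders in the IAO basis and charges are IAO charges.

Where does the transition state lie? The transition state lies at 47% of the stretch of the path in which the bonds change. The bonds to watch there are C5-O4 and S9-C1. 47% into the stretch of the path in which the bonds change, the electronic energy at B3LYP-D3(BJ)/def2-SVP in the gas phase stands at 29.9 kcal/mol above the minimum at the reactant end of the path; C5-O4 is 2.06 Å long (bond order 0.26), S9-C1 is 2.18 Å long (0.54).

How high is the climb? The calculation finds a barrier in electronic energy above the minimum at the reactant end of the path at ωB97M-V/def2-TZVP//B3LYP-D3(BJ)/def2-SVP in the gas phase that comes to 35.8 kcal/mol and a barrier in electronic energy above the minimum at the reactant end of the path at B3LYP-D3(BJ)/def2-SVP in the gas phase that comes to 29.9 kcal/mol. The blind forecast of 33.0 kcal/mol for the barrier in electronic energy above the minimum at the reactant end of the path at B3LYP-D3(BJ)/def2-SVP in the gas phase came out 3.1 kcal/mol too high.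

On its position, the blind forecast that the transition state would be central does not hold: the two breaking bonds have made 62% of their change in bond order at the transition state, on average: by that measure (under 40% early, over 60% late) it is late; where it lies on the way, in per cent of the stretch, is another measure.

Do the two bonds change together or one after the other? The blind forecast that S9-C1 would change before C5-O4 along the path does not hold: along the path S9-C1 lags behind C5-O4. C5-O4 is half changed at 30% of the stretch of the path in which the bonds change, and S9-C1 is half changed at 48% of that stretch.

The blind forecast that the path would run in one stage holds: the path has a single stage.

The next stop again concerns C5-O4 and S9-C1. 73% into the stretch of the path in which the bonds change, the electronic energy at B3LYP-D3(BJ)/def2-SVP in the gas phase stands at 24.8 kcal/mol above the minimum at the reactant end of the path; C5-O4 is 2.32 Å long (bond order 0.06), S9-C1 is 2.45 Å long (0.27).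

The point at 73% of that stretch is not the path's end: its energy stands 17.7 kcal/mol above the minimum at the product end of the path. The whole step comes with a reaction energy of 7.1 kcal/mol in electronic energy between the minima at the two ends of the path at B3LYP-D3(BJ)/def2-SVP in the gas phase.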